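Notes to self, one step: `C1N(CCN(C1)Cc1[c:1](c(cc(CCl)o1)=O)[O-:5])c1ccc(C)cc1.[CH3:3][Cl:8]>>[O:5]([c:1]1c(cc(CCl)oc1CN1CCN(c2ccc(cc2)C)CC1)=O)[CH3:3].[Cl-:8]`.

O5 carries the formal negative charge of the substrate and sits on C1, a carbon of the six-membered ring that also holds the ring oxygen. One neighbour of C1 is the ring carbonyl carbon; the other bears the methylene group linked to a piperazine nitrogen. The chloromethyl group on the ring takes no part as drawn. In the chloromethane, C3 carries three hydrogens and Cl8, and nothing else. Two bonds change as drawn: O5-C3 forms and C3-Cl8 breaks. The change drawn is a halide displacement at carbon by an aryloxide.

What should this cost? The forecaster reasoned that O5 was no localized anion. The forecaster reasoned that its charge was spread into the ring and, mistakenly, onto the ring carbonyl oxygen (that carbonyl is cross-conjugated and cannot take the charge by resonance). The forecaster thought this made O5 a rather weak nucleophile. The forecaster argued that the stabilized anion would have to give up much of that spreading at the saddle point. The forecaster concluded that the barrier should carry that cost. The forecaster judged the reaction only moderately exothermic. The forecaster inferred that the transition state should be fairly central to slightly late, a mistaken inference, since by Hammond's postulate an exothermic step leans early rather than late.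

Now for the computed pictures. Both geometries and energies stem from a neural network potential, OrbMol v2. Ground rules: gas-phase free energy (1 atm, 298 K, low modes treated after Grimme) is meant, measured from the complex of the two partners, except where stated.

Reference lengths first: the calculation returns C3-Cl8 of length 1.81 Å at the reactant end of the path and O5-C3 measuring 1.43 Å at the product end of the path. The saddle point shows lengths of 1.98 Å for O5-C3 and 2.28 Å for C3-Cl8 at the transition state. The forecast of 1.92 Å for O5-C3 was 0.06 Å too short. The forecast of 2.20 Å for C3-Cl8 came out 0.08 Å too short.

Next, the bonding, with one convention to note: charges and Wiberg bond orders are from GFN2-xTB. The computed structure has O5-C3 with a bond order of 0.37 in the transition state and C3-Cl8 with a bond order of 0.49. Around O5, the same structure has C1-O5 with a bond order of 1.33.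

Which partner gives electrons? The substrate has given up charge at the saddle point, and the chloromethane has taken up charge at the saddle point.

And the height? The step comes with an 18.1 kcal/mol barrier. The blind guess of 23.5 kcal/mol for the barrier came out 5.4 kcal/mol too high. One initial conformer lies behind the barrier. The potential aims to copy ωB97M-V/def2-TZVPD.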